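In `C[C:5](=[S:7])[O:2][c:4]1ccc(C=O)cc1>>C[C:5]([S:7][c:4]1ccc(C=O)cc1)=[O:2]`, the bond C4-S7 has to be made and the bond C4-O2 has to be broken. As drawn, from left to right, this step is a 1,3 shift of an aryl group from oxygen to sulfur in O-aryl thiono compounds. The drawings show what is at stake. In `C[C:5](=[S:7])[O:2][c:4]1ccc(C=O)cc1`, the ring carbon C4 is joined to O2, and O2 is joined to C5. C5 carries a methyl group and is doubly bonded to S7, and S7 has no bond to the ring. The ring has six carbon atoms and bears a formyl group at the position para to C4. In `C[C:5](=[O:2])[S:7][c:4]1ccc(C=O)cc1`, C4 is joined to S7, S7 is joined to C5, and C5 is doubly bonded to O2. As drawn, O2-C5 rises to a double bond and C5-S7 drops to a single bond. The aryl group, which is the whole ring with its formyl group, leaves O2 and ends on S7, and C5 keeps both of these atoms. The methyl group on C5 stands on both sides of the arrow, and the formyl group does too. Only the connections around C4 and C5 differ between the two drawings, and C4 stays a ring carbon with one bond to a non-carbon atom on each side.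

What stays open is the energy of this exchange and the place of its transition state on the path. For all that comes, here the level is B3LYP-D3(BJ)/def2-SVP in the gas phase, energies are told in electronic energy and a barrier is measured from the minimum at the reactant end of the path, save where something else is named. Likewise, by bond order is meant the Wiberg bond order in the IAO basis. The path runs in one stage.

Where does the transition state lie? 49% of the stretch of the path in which the bonds change lies before the transition state. Judged by how far the bond changes have come at the transition state, 53% on average (under 40% early, over 60% late), the transition state is central; the per cent of the stretch says where it lies on the way, which is another measure.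

What lengths and bond orders do C4-S7 and C4-O2 have near the top of the climb? The point at 51% of the stretch of the path in which the bonds change has an electronic energy at B3LYP-D3(BJ)/def2-SVP in the gas phase of 39.3 kcal/mol above the minimum at the reactant end of the path, with 2.24 Å for C4-S7 (bond order 0.59), 1.85 Å for C4-O2 (0.44).

How high is the barrier? The calculation gives a barrier of 39.3 kcal/mol in electronic energy above the minimum at the reactant end of the path at B3LYP-D3(BJ)/def2-SVP in the gas phase. Beside it stands a barrier of 41.2 kcal/mol in electronic energy above the minimum at the reactant end of the path at ωB97M-V/def2-TZVP//B3LYP-D3(BJ)/def2-SVP in the gas phase.

Then C4 again, with its bonds to S7 and O2: the point at 99% of the stretch of the path in which the bonds change has an electronic energy at B3LYP-D3(BJ)/def2-SVP in the gas phase of 10.1 kcal/mol above the minimum at the reactant end of the path, with 1.93 Å for C4-S7 (bond order 0.96), 2.29 Å for C4-O2 (0.04). From the point at 99% of that stretch the energy has 20.8 kcal/mol yet to fall to the minimum at the product end of the path. The whole step comes with a -10.7 kcal/mol reaction energy in electronic energy between the minima at the two ends of the path at B3LYP-D3(BJ)/def2-SVP in the gas phase.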